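Note to self on this one, as drawn: `C1C[C@]2(C)[C@@H](CC[C@]([C@@H]([C@H]1/C(COC(=O)C)=C\[CH2:3][C@H:1]([O:6][C:4](C)=[O:7])C(=C)C)C(=O)OC)(C2)O)O>>COC([C@H]1[C@@]2(C[C@@](CC[C@@H]1/C(COC(C)=O)=C\[CH:3]=[CH:1]\C(C)=C)(C)[C@H](O)CC2)O)=O.[O:6]=[C:4](C)[OH:7]`. C1 carries the acetate through O6 and also an isopropenyl group. Its neighbour C3 is a methylene holding H3, and on its other side C3 is joined to a carbon of an alkene. The acetate's carbonyl carbon is C4, and its carbonyl oxygen is O7. This is a loss of acetic acid from an acetate. Two bonds break and one forms in the same step: C1-O6 and C3-H3 break, and O7-H3 forms. So H3 goes to the carbonyl oxygen of the very group that is leaving C1. In the drawn products, C4-O7 becomes single, O6-C4 turns into a double bond, and C1-C3 turns into a double bond, which places a new alkene between the isopropenyl group and the old alkene.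

One convention for later: GFN2-xTB provided the bond orders, of Wiberg's kind. Open questions: how far is C1-O6 stretched at the saddle point, and how far is C3-H3? How much of O7-H3 is there at that point?

Reference lengths in the reactant: the computation gives a C1-O6 separation of 1.46 Å in the path's first minimum and C3-H3 at 1.09 Å at the reactant end. In the acetic acid product there is O7-H3 at 0.98 Å at the path's end. The saddle point shows lengths of 1.38 Å for O7-H3 and 2.07 Å for C1-O6 and 1.27 Å for C3-H3. In bond orders, the saddle point has a C1-O6 bond order of 0.27 and a C3-H3 bond order of 0.48. The new bond to H3 carries an O7-H3 bond order of 0.30. What about the acetate's two carbon-oxygen bonds, C4-O7 and O6-C4? They come out with a C4-O7 bond order of 1.43 and an O6-C4 bond order of 1.49. And the link between C1 and C3? It shows a C1-C3 bond order of 1.31.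

Now the energy: how high is this, and where does the step finish? Before any energy: values are gas-phase free energy (298 K and 1 atm, Grimme's treatment of low modes), measured from the reactant-side minimum. Both energies and geometries are those of OrbMol v2 (a neural network potential). The potential was trained to match ωB97M-V in def2-TZVPD. A small network taught on similar steps at the potential's target DFT level corrected the electronic energies. The step faces a barrier of 39.0 kcal/mol. Overall it shows an energy change of 0.3 kcal/mol between the minima at either end, the products lying together as one complex. The barrier rests on a single starting conformer. The thermal terms come from the uncorrected potential.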